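Question: what barrier does each level of theory give for the step below, and how far does each value stand from that of the level at which the structures were optimised?

In the reaction `[CH3:5][OH:6].N#Cc1cccc([C:3](C(F)(F)F)=[O:1])c1>>[CH2:5]=[O:6].N#Cc1cccc([C@@H:3](C(F)(F)F)[OH:1])c1`, C5 on the left carries three hydrogens, H5 among them, and is joined to O6, which carries H6. In the other molecule C3 is double-bonded to O1. C3 also bears a trifluoromethyl group and a benzene ring, and that ring has a cyano group meta to C3. Neither C3 nor O1 carries a hydrogen on the left. On the right, C3 holds the former H5 and O1 holds the former H6, while C5 keeps two hydrogens and O6 keeps none. Thus H5-C3 and H6-O1 form, and H5-C5 and O6-H6 break. C5-O6 rises to a double bond and C3-O1 drops to a single bond. The step drawn here, read from left to right, is an uncatalysed transfer of two hydrogens from an alcohol to a carbonyl group.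

The saddle point and the minima on both sides were optimised at B3LYP-D3(BJ)/def2-SVP. Every other level in this answer is a single point on those structures. What barrier does each level give? What reaction energy does each give? How far does each barrier stand from the one at the level of the optimisation?

What follows is electronic energy at B3LYP-D3(BJ)/def2-SVP in the gas phase wherever nothing else is named, with each barrier counted from the separated molecules. The optimised saddle point has a barrier of 20.5 kcal/mol in electronic energy above the separated molecules at B3LYP-D3(BJ)/def2-SVP in the gas phase. A single point on the same basis set yields a barrier of 25.2 kcal/mol in electronic energy above the separated molecules at B3LYP/def2-SVP//B3LYP-D3(BJ)/def2-SVP in the gas phase. A second single point on that basis set brings a barrier of 24.0 kcal/mol in electronic energy above the separated molecules at ωB97X-D/def2-SVP//B3LYP-D3(BJ)/def2-SVP in the gas phase. The other basis set enters with a barrier of 26.6 kcal/mol in electronic energy above the separated molecules at B3LYP-D3(BJ)/def2-TZVP//B3LYP-D3(BJ)/def2-SVP in the gas phase. The last single point on it gives a barrier of 29.6 kcal/mol in electronic energy above the separated molecules at ωB97M-V/def2-TZVP//B3LYP-D3(BJ)/def2-SVP in the gas phase.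

Now the two sides of the step. For `C=O` and `N#Cc1cccc([C@H](O)C(F)(F)F)c1` against `CO` and `N#Cc1cccc(C(=O)C(F)(F)F)c1`, the calculation arrives at a reaction energy of 1.3 kcal/mol in electronic energy between the separate, relaxed molecules of the two sides at B3LYP-D3(BJ)/def2-SVP in the gas phase. The same two sides yield a reaction energy of 2.1 kcal/mol in electronic energy between the separate, relaxed molecules of the two sides at B3LYP/def2-SVP//B3LYP-D3(BJ)/def2-SVP in the gas phase. Next stands a reaction energy of 0.1 kcal/mol in electronic energy between the separate, relaxed molecules of the two sides at ωB97X-D/def2-SVP//B3LYP-D3(BJ)/def2-SVP in the gas phase. The other basis set brings a reaction energy of 2.4 kcal/mol in electronic energy between the separate, relaxed molecules of the two sides at B3LYP-D3(BJ)/def2-TZVP//B3LYP-D3(BJ)/def2-SVP in the gas phase. Its second level has a reaction energy of 0.1 kcal/mol in electronic energy between the separate, relaxed molecules of the two sides at ωB97M-V/def2-TZVP//B3LYP-D3(BJ)/def2-SVP in the gas phase.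

What remains is the distance of each barrier from that of the optimisation level, in the same order. On the same basis set, going from B3LYP-D3(BJ)/def2-SVP to B3LYP/def2-SVP//B3LYP-D3(BJ)/def2-SVP, in electronic energy in the gas phase, raises the barrier, counted from the separated molecules, by 4.7 kcal/mol. For the second single point on that basis set, going from B3LYP-D3(BJ)/def2-SVP to ωB97X-D/def2-SVP//B3LYP-D3(BJ)/def2-SVP, in electronic energy in the gas phase, raises the barrier, counted from the separated molecules, by 3.5 kcal/mol. With the other basis set, going from B3LYP-D3(BJ)/def2-SVP to B3LYP-D3(BJ)/def2-TZVP//B3LYP-D3(BJ)/def2-SVP, in electronic energy in the gas phase, raises the barrier, counted from the separated molecules, by 6.1 kcal/mol. Finally, going from B3LYP-D3(BJ)/def2-SVP to ωB97M-V/def2-TZVP//B3LYP-D3(BJ)/def2-SVP, in electronic energy in the gas phase, raises the barrier, counted from the separated molecules, by 9.1 kcal/mol.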